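The ring in `C[C@:2]1(CC#N)[CH2:5][CH:1]=[N:4]1` has four atoms. C2 is the substituted carbon: it carries a methyl group and a cyanomethyl group, and it is bonded to N4 and to the ring methylene C5. C1 bears one hydrogen, stands between C5 and N4, and has the double bond to N4. C5 has two hydrogens and no substituent.

The step as drawn is `C[C@:2]1(CC#N)[CH2:5][CH:1]=[N:4]1>>C/[C:2](CC#N)=[N:4]/[CH:1]=[CH2:5]`. The step drawn here, read from left to right, is a four-electron ring opening of a 1-azetine.

One bond breaks: C5-C2. The others get reshuffled: C1-N4 drops to a single bond, N4-C2 rises to a double bond, and C5-C1 rises to a double bond. Questions to keep in view: how stretched is C5-C2 at the saddle point? Have the other three bonds moved with it, or does one run ahead? Which carbon of the breaking bond takes on electrons? Then, how high is the barrier, and where does the step end?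

Bond orders are Wiberg bond orders in the IAO basis and charges are IAO charges, at B3LYP-D3(BJ)/def2-SVP. The calculation has C5-C2 measuring 1.57 Å at the reactant end of the path and C5-C2 measuring 2.16 Å at the transition state. C5-C2 has made 48% of its change in bond order, and the saddle point has a C5-C2 bond order of 0.53. At that same saddle point, the two bonds that end up double show a C5-C1 bond order of 1.35 and an N4-C2 bond order of 1.31, while the ring double bond shows a C1-N4 bond order of 1.58.

Now the two ends of the breaking bond. The methylene end has C5 with a charge of -0.29 e at the reactant end of the path and C5 with a charge of -0.37 e at the transition state. The substituted end has C2 with a charge of 0.17 e at the reactant end of the path and C2 with a charge of 0.21 e at the transition state.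

Placing the structure on the path: the saddle point is central, and along the path the bonds change in one stage.

On to the energies. Unless something else is named, an energy here is an electronic energy at PBE0-D3(BJ)/def2-TZVP on geometries from B3LYP-D3(BJ)/def2-SVP in the gas phase and a barrier is counted from the reactant at its lowest located minimum. The ring opening has a barrier that comes to 37.8 kcal/mol above the reactant at its lowest located minimum, in electronic energy at PBE0-D3(BJ)/def2-TZVP//B3LYP-D3(BJ)/def2-SVP in the gas phase. The step closes with a -2.7 kcal/mol reaction energy between the reactant and the product, each at its lowest located minimum, in electronic energy at PBE0-D3(BJ)/def2-TZVP//B3LYP-D3(BJ)/def2-SVP in the gas phase.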